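The question: for the bonds to be made and broken in `[H]/N=[CH:3]\[CH:6]=[C:4](\CN)[O:9]C>>[H]/N=[CH:3]\[O:9]C.NC[C:4]#[CH:6]`, C3-O9 made, C6-C3 and C4-O9 broken, what barrier does the step have in each of two kinds of calculation, where does it stand among its class, and what is to be allowed for on a next step? A class here gathers steps in which the same bonds change; in this step a carbon-oxygen bond forms, a carbon-carbon bond breaks, a carbon-oxygen bond breaks and a carbon-carbon double bond becomes a triple bond; its fellow members are steps that start from one molecule, from a public data set, recomputed here. The class takes in which changing bonds share an atom and leaves out all else in a structure; in size the members go up to 10 non-hydrogen atoms. The reactant `[H]/N=[CH:3]\[CH:6]=[C:4](\CN)[O:9]C` is one open chain of nitrogen, C3, C6 and C4, with a double bond between the nitrogen and C3 and another between C6 and C4. The nitrogen carries a hydrogen, and C3 and C6 carry one hydrogen each. C4 carries two substituents: an aminomethyl group and the oxygen O9, whose other neighbour is a methyl group. O9 lies three bonds from C3 along the chain. In the step O9 passes from C4 to C3, and the loss of C6-C3 cuts the chain into two molecules. At the saddle point the reacting atoms C3, C6, C4 and O9 form a ring of four atoms. The new C3-O9 bond gives `[H]/N=[CH:3]\[O:9]C`, in which C3 bears the methoxy group, its hydrogen and the double bond to nitrogen. C4-C6 rises to a triple bond in `[CH:6]#[C:4]CN`, a terminal alkyne, with C6 bearing hydrogen and C4 the aminomethyl group. Counted from the minimum at the reactant end of the path: electronic energies, gas phase, geometries from B3LYP-D3(BJ)/def2-SVP throughout. From M06-2X/def2-TZVP to ωB97M-V/def2-TZVP this step's barrier goes from 95.2 kcal/mol to 93.6 kcal/mol: by -1.6 kcal/mol. Among the 87 steps of its class computed alike the median move is -2.3 kcal/mol; between -3.5 kcal/mol and -1.5 kcal/mol lie eight of ten: this step lies inside that span. What carries over to a next step computed alike is the barrier at M06-2X/def2-TZVP plus the class's median, with an allowance of 1.2 kcal/mol, as an estimate of the barrier at ωB97M-V/def2-TZVP: it held in eight of ten or more of these steps. If nothing is added, this step's barrier at M06-2X/def2-TZVP is 1.6 kcal/mol off the one at ωB97M-V/def2-TZVP; with the median added the sum reads 92.9 kcal/mol and misses by 0.7 kcal/mol: within the allowance. This step is one of the 87 steps counted.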